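Question: what does "the barrier" of the ring closure between `C=[N+]=[N-]` and `C=C(SC)C(=O)OC` mean, and how does the quoted value depend on the kind of energy?

Start from the structures as drawn. In `[CH2:6]=[N+:9]=[N-:2]` the methylene carbon C6 is joined to N9, which carries the formal positive charge, and N9 is joined to the terminal N2, which carries the formal negative charge. In `COC(=O)[C:1](SC)=[CH2:8]` the alkene carbon C1 bears a methyl ester group and a methylthio group, while C8 is an unsubstituted methylene end. C6-C8 forms and N2-C1 forms, so a ring closes, and the reacting atoms form a ring of five atoms at the transition state, where the ester carbonyl group is s-cis to the reacting C1-C8 double bond. The product is `COC(=O)[C@@:1]1(SC)[CH2:8][CH2:6][N:9]=[N:2]1`, with C1 bearing four non-hydrogen neighbours.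

The forecaster reasoned that the ester group would pull electron density away from the alkene and keep it reactive toward the carbon end of the diazo partner. It reasoned that the methylthio group on C1 would get in the way of the incoming nitrogen and should push the barrier up against a plain acrylate. For the reaction energy the forecaster argued that two pi bonds would be traded for two sigma bonds, and it expected the lost conjugation of ester and alkene to take something off the energy released.

A convention is needed now: unless something else is named, an energy here is an electronic energy at ωB97M-V/def2-TZVP on geometries from B3LYP-D3(BJ)/def2-SVP in the gas phase, and a barrier is counted from the separated molecules. For this saddle point the calculation gives a barrier in electronic energy above the separated molecules at ωB97M-V/def2-TZVP//B3LYP-D3(BJ)/def2-SVP in the gas phase that comes to 8.3 kcal/mol. On the barrier, the blind forecast of 12.0 kcal/mol for the barrier in electronic energy above the separated molecules at ωB97M-V/def2-TZVP//B3LYP-D3(BJ)/def2-SVP in the gas phase lies 3.7 kcal/mol over the calculated value. The product side shows a reaction energy of -37.8 kcal/mol in electronic energy between the separate, relaxed molecules of the two sides at ωB97M-V/def2-TZVP//B3LYP-D3(BJ)/def2-SVP in the gas phase. The blind forecast of -36.0 kcal/mol for the reaction energy in electronic energy between the separate, relaxed molecules of the two sides at ωB97M-V/def2-TZVP//B3LYP-D3(BJ)/def2-SVP in the gas phase lies 1.8 kcal/mol over the calculated value and counts as a hit.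

Now the same saddle point in other kinds of energy. With vibrations at their lowest level included, going from electronic energy to electronic energy with zero-point energy at B3LYP-D3(BJ)/def2-SVP in the gas phase raises the barrier, counted from the separated molecules, by 2.0 kcal/mol. The thermal step leads to a barrier in enthalpy above the separated molecules at ωB97M-V/def2-TZVP//B3LYP-D3(BJ)/def2-SVP in the gas phase that comes to 9.5 kcal/mol. Then comes the free energy: going from electronic energy to free energy (harmonic, 1 atm) at B3LYP-D3(BJ)/def2-SVP in the gas phase raises the barrier, counted from the separated molecules, by 13.6 kcal/mol. With the low modes treated differently one finds a barrier in free energy (low modes after Grimme, 1 atm) above the separated molecules at ωB97M-V/def2-TZVP//B3LYP-D3(BJ)/def2-SVP in the gas phase that comes to 22.2 kcal/mol. The standard state of a free energy for dissolved species is a fixed concentration of one mole per litre for each species, in place of a fixed gas pressure. Changing to that standard state leaves a barrier in free energy (low modes after Grimme, 1 M) above the separated molecules at ωB97M-V/def2-TZVP//B3LYP-D3(BJ)/def2-SVP in the gas phase that comes to 20.3 kcal/mol.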